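What did the forecaster have in hand, and what was kept from it? It had the drawn structures, the list of bonds that change, and the method; it had none of the calculated numbers. The reactant is `C1CCN(/[C:6](=[CH:8]/[CH:5]=[CH2:3])[CH:4]=[CH2:7])C1` and the product is `C1CCN([C:6]2=[CH:4][CH2:7][CH2:3][CH:5]=[CH:8]2)C1`. On the drawing, three double bonds stand in a chain, and a pyrrolidine ring is attached through its nitrogen to C6, an inner carbon of that chain. The two chain ends are C3 and C7. In the product they are joined, so a six-membered carbon ring has closed. C3-C7 forms. C5-C8 rises to a double bond, and so does C6-C4. C3-C5 drops to a single bond, as do C8-C6 and C4-C7. The drawing marks none of these as broken outright.

From this the forecaster reasoned that the chain ends would come together while the double bonds shift round the ring in one act. It thought that the amino group on C6 would polarise the chain and make the two ends unequal. The forecaster expected this to take something off the barrier of an unsubstituted chain, but it thought that a group on an inner carbon would act only moderately. Against this, the forecaster argued that the reactant at rest would be stretched out, so that part of the cost should go into coiling the chain. For the new bond the forecaster expected the kind of distance that it thought usual for ring closures of this sort. It pictured the double bonds as roughly midway in their shift, and it concluded that the transition state would be central.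

What has to be known first? Whether there is one saddle point between the two structures and what it looks like. In the calculation, the path has a single stage, and the saddle point has a single imaginary frequency of 562i cm-1. How close have the two ends come there? The optimised structure shows C3-C7 at 2.23 Å at the transition state, against C3-C7 at 1.53 Å at the product end of the path. On that distance, the blind forecast of 2.18 Å for C3-C7 at the transition state came out 0.05 Å too short, which counts as a hit.

A distance alone does not tell how much bonding there is, and that calls for a definition: the charges are IAO charges and the bond orders are of Wiberg's kind, in the IAO basis, at B3LYP-D3(BJ)/def2-SVP. The new bond carries a bond order of 0.43 for C3-C7 at the transition state. For the three bonds that give up their double-bond character, the analysis finds a bond order of 1.45 for C3-C5, a bond order of 1.31 for C8-C6 and a bond order of 1.49 for C4-C7. The two that take it on show a bond order of 1.46 for C5-C8 and a bond order of 1.31 for C6-C4. How far along is the closing bond, then? By the same measure, C3-C7 has covered 42% of the way to its product bond order. As to where on the path the saddle point lies, the blind forecast that the transition state would be central holds: the transition state is central.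

Do the chain ends change their charge on the way? C3 has a charge of -0.32 e on C3 at the reactant end of the path and a charge of -0.30 e on C3 at the transition state. C7 has a charge of -0.26 e on C7 at the reactant end of the path and a charge of -0.26 e on C7 at the transition state.

There remain the energies, and before any of them a convention must be fixed: unless something else is named, an energy here is an electronic energy at M06-2X/def2-TZVP on geometries from B3LYP-D3(BJ)/def2-SVP in the gas phase, and a barrier is counted from the reactant at its lowest located minimum. What does the ring closure yield from end to end? The computed answer is a reaction energy in electronic energy between the separate, relaxed molecules of the two sides at M06-2X/def2-TZVP//B3LYP-D3(BJ)/def2-SVP in the gas phase that comes to -18.5 kcal/mol. And how high is the climb to the saddle point? The calculation arrives at a barrier in electronic energy above the reactant at its lowest located minimum at M06-2X/def2-TZVP//B3LYP-D3(BJ)/def2-SVP in the gas phase that comes to 28.6 kcal/mol. The blind forecast of 27.0 kcal/mol for the barrier in electronic energy above the reactant at its lowest located minimum at M06-2X/def2-TZVP//B3LYP-D3(BJ)/def2-SVP in the gas phase came out 1.6 kcal/mol too low, which counts as a hit.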